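A: Start with `O=[C:7]1[CH2:6]/[C:8](=C/OC(F)(F)F)[O:3]1`. Its ring has four atoms, O3, C7, C6 and C8, with a carbonyl oxygen on C7. C8 carries an exocyclic double bond, and the outer carbon of that double bond bears a trifluoromethoxy group.

B: And the other member?

A: `CC(C)O/C=[C:8]1/[CH2:6][C:7](=O)[O:3]1` carries an isopropoxy group on that carbon. The ring and the exocyclic double bond are drawn alike in both.

B: Where does the change sit relative to the reacting atoms?

A: The ether oxygen sits on the carbon next to C8, and the varied group sits on that oxygen. That group is bonded to no atom of the ring.

B: What has to happen to the ring?

A: The reaction as drawn is `O=[C:7]1[CH2:6]/[C:8](=C/OC(F)(F)F)[O:3]1>>O=[C:7]=[O:3].FC(F)(F)OC=[C:8]=[CH2:6]`. C6-C7 breaks and O3-C8 breaks. Carbon dioxide forms from C7 and O3, and the allene holds C6 and C8. The isopropoxy member splits the same two bonds.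

B: What would one expect from the structures alone?

A: The forecaster reasoned that O3-C8 should stretch most in the transition state and leave cationic character on C8. The forecaster argued that density fed into C8 through the double bond should ease that transition state. An isopropoxy oxygen should share its lone pair readily, and a trifluoromethoxy oxygen should hold on to its own under the pull of three fluorines. The forecaster concluded that the isopropoxy member would have the lower barrier and guessed a size for that gap. The level is ωB97M-V/def2-TZVP//B3LYP-D3(BJ)/def2-SVP in the gas phase and the energies are given in electronic energy, unless something else is named; a barrier is counted from the reactant at its lowest located minimum. On the ordering of the pair, the blind forecast that the isopropoxy member would have the lower barrier holds: the barrier in electronic energy above the reactant at its lowest located minimum at ωB97M-V/def2-TZVP//B3LYP-D3(BJ)/def2-SVP in the gas phase for the trifluoromethoxy member, 58.8 kcal/mol, is higher than that for the isopropoxy member, 52.4 kcal/mol. The blind forecast of 4.0 kcal/mol for the gap by which the isopropoxy member would lie below the other, both barriers taken in electronic energy above the reactant at its lowest located minimum at ωB97M-V/def2-TZVP//B3LYP-D3(BJ)/def2-SVP in the gas phase, came out 2.4 kcal/mol too small.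

B: And the gap between the two members?

A: In the calculation, the barrier in electronic energy above the reactant at its lowest located minimum at ωB97M-V/def2-TZVP//B3LYP-D3(BJ)/def2-SVP in the gas phase of the isopropoxy member lies 6.4 kcal/mol below that of the trifluoromethoxy member.

B: Then the transition states.

A: Charges are IAO charges and bond orders are Wiberg bond orders in the IAO basis, at B3LYP-D3(BJ)/def2-SVP. The transition state is late in both members. Across the pair, the two members are about the same in the mean share of their change in bond order that the two breaking bonds have made and the charge on C7, all at the transition state.

B: Then look at what differs. Which breaking bond is further along in each member?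

A: At the transition state of the trifluoromethoxy member, C6-C7 is less advanced than O3-C8. At the transition state of the isopropoxy member, O3-C8 is further along than C6-C7.

B: How evenly do the two bonds change?

A: The synchronicity at the transition state of the trifluoromethoxy member, 0.82, is larger than that at the transition state of the isopropoxy member, 0.70.

B: Where does the step end?

A: The reaction energy in electronic energy between the separate, relaxed molecules of the two sides at ωB97M-V/def2-TZVP//B3LYP-D3(BJ)/def2-SVP in the gas phase for the trifluoromethoxy member, 0.4 kcal/mol, and that for the isopropoxy member, -0.2 kcal/mol, are about the same.

B: What sits on the atoms that lose a bond to the ring?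

A: The charge on O3 at the transition state of the trifluoromethoxy member, -0.47 e, is more positive than that at the transition state of the isopropoxy member, -0.52 e. The charge on C6 at the transition state of the trifluoromethoxy member, -0.41 e, is more negative than that at the transition state of the isopropoxy member, -0.38 e. The charge on C8 at the transition state of the trifluoromethoxy member, 0.17 e, is more positive than that at the transition state of the isopropoxy member, 0.11 e.

B: Does the charge on C8 go along with the barrier here?

A: In this pair the lower barrier in electronic energy above the reactant at its lowest located minimum at ωB97M-V/def2-TZVP//B3LYP-D3(BJ)/def2-SVP in the gas phase goes with the less positive charge on C8 at the transition state.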